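`O=[N+]([O-])c1ccc([N:7]=[N+:3]=[N-:1])cc1.CO[CH:5]=[CH2:8]`

Start with what you can read off the drawing. What sits on the reacting atoms of the azide? N7 carries a benzene ring, and that ring bears a nitro group opposite N7; N3 is the middle nitrogen of the chain and N1 is its end, with nothing else attached. And on the alkene? C5 carries a methoxy group through its oxygen, and C8 is a plain methylene end. Here is the step as drawn: `O=[N+]([O-])c1ccc([N:7]=[N+:3]=[N-:1])cc1.CO[CH:5]=[CH2:8]>>CO[C@H:5]1[N:7](c2ccc([N+](=O)[O-])cc2)[N:3]=[N:1][CH2:8]1`.

Which bonds have to form? Look at the product and you find two new ones, N7-C5 and N1-C8. They close a five-membered ring of N7, N3, N1, C8 and C5, and the methoxy group stays on C5 while the aryl group stays on N7. C5-C8 drops to a single bond, and so does N7-N3. The step drawn here, read from left to right, is a 1,3-dipolar cycloaddition of an azide to an alkene.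

Now to the calculation. The saddle point and the minima on both sides were optimised at B3LYP-D3(BJ)/def2-SVP, and at the saddle point the reacting atoms form a ring of five atoms. Every other level you meet today is a single point on those geometries. So what do you want to ask? How high is the barrier at each level? How far apart do the levels put it? And what does each level say of the reaction energy?

A word on the convention: what follows is electronic energy at B3LYP-D3(BJ)/def2-SVP in the gas phase, with each barrier counted from the separated molecules, wherever nothing else is named. What barrier comes out at the level of the geometries? You get a 10.8 kcal/mol barrier above the separated molecules, in electronic energy at B3LYP-D3(BJ)/def2-SVP in the gas phase. Take the single points one after the other. The first gives a 17.1 kcal/mol barrier above the separated molecules, in electronic energy at M06-2X/6-311+G(d,p)//B3LYP-D3(BJ)/def2-SVP in the gas phase. The second gives an 18.1 kcal/mol barrier above the separated molecules, in electronic energy at ωB97M-V/def2-TZVP//B3LYP-D3(BJ)/def2-SVP in the gas phase.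

Now the reaction energies, in the same order. At the geometries' own level you have a reaction energy of -29.5 kcal/mol between the separate, relaxed molecules of the two sides, in electronic energy at B3LYP-D3(BJ)/def2-SVP in the gas phase. The first single point comes to a reaction energy of -33.6 kcal/mol between the separate, relaxed molecules of the two sides, in electronic energy at M06-2X/6-311+G(d,p)//B3LYP-D3(BJ)/def2-SVP in the gas phase. The second yields a reaction energy of -32.7 kcal/mol between the separate, relaxed molecules of the two sides, in electronic energy at ωB97M-V/def2-TZVP//B3LYP-D3(BJ)/def2-SVP in the gas phase.

How far does each single point stand from the geometries' own level? Take them in the same order once more. Going from B3LYP-D3(BJ)/def2-SVP to M06-2X/6-311+G(d,p)//B3LYP-D3(BJ)/def2-SVP, in electronic energy in the gas phase, raises the barrier, counted from the separated molecules, by 6.3 kcal/mol. And for the second single point, going from B3LYP-D3(BJ)/def2-SVP to ωB97M-V/def2-TZVP//B3LYP-D3(BJ)/def2-SVP, in electronic energy in the gas phase, raises the barrier, counted from the separated molecules, by 7.3 kcal/mol.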